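Frontier orbitals open these notes. The step as drawn: `FC(F)(F)[C:2]#[N+:8][S-:6].COC(=O)[C:4]#[C:1]C(F)(F)F>>COC(=O)[c:4]1[c:2](C(F)(F)F)[n:8][s:6][c:1]1C(F)(F)F`. Partner A is `FC(F)(F)[C:2]#[N+:8][S-:6]`, which bears C2, S6 and N8, and partner B is `COC(=O)[C:4]#[C:1]C(F)(F)F`, which bears C1 and C4. The calculation has the HOMO of partner A at -6.9 eV at B3LYP-D3(BJ)/def2-SVP and the LUMO of partner A at -1.7 eV at B3LYP-D3(BJ)/def2-SVP. Partner B comes with the HOMO of partner B at -8.4 eV at B3LYP-D3(BJ)/def2-SVP and the LUMO of partner B at -2.1 eV at B3LYP-D3(BJ)/def2-SVP. Pairing the orbitals across the two molecules, the gap from the HOMO of partner A to the LUMO of partner B at B3LYP-D3(BJ)/def2-SVP, 4.8 eV, is smaller than the gap from the HOMO of partner B to the LUMO of partner A at B3LYP-D3(BJ)/def2-SVP, 6.7 eV.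

As drawn, from left to right, this step is a 1,3-dipolar cycloaddition of a nitrile sulfide to an alkyne.

Now the drawing itself. C2 carries a trifluoromethyl group and is triply bonded to N8, and N8 carries S6, with the formal positive charge on N8 and the formal negative charge on S6. In partner B, C1 carries a trifluoromethyl group, C4 carries the methyl ester group, and a triple bond joins C4 and C1. The new bonds are C2-C4 and S6-C1. The product is drawn with a five-membered ring of nitrogen, sulfur and three carbons.

Open questions: how long are the new bonds at the saddle point, how far has each come, and which way does charge move?

By bond order is meant the Wiberg bond order in the IAO basis, by charge the IAO charge, at B3LYP-D3(BJ)/def2-SVP. The optimised saddle point has C2-C4 at 2.43 Å and S6-C1 at 2.68 Å at the transition state. The product has C2-C4 measuring 1.44 Å at the product end of the path and S6-C1 measuring 1.73 Å. In terms of bond order, the bond order of C2-C4 at the transition state, 0.18, and that of S6-C1, 0.22, are about the same. The two bonds drawn triple stand at a bond order of 2.21 for C2-N8 at the transition state and a bond order of 2.54 for C4-C1. C2-C4 has covered 14% of the way to its product bond order, and S6-C1 has covered 18% of the way to its product bond order. At the transition state, S6-C1 and C2-C4 are about equally far along. The transition state is early, and the path has a single stage.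

Which partner gives up electrons on the way there? Partner A's sulfur starts with a charge of 0.00 e on S6 at the reactant end of the path and then shows a charge of 0.16 e on S6 at the transition state. On partner B, the calculation has a charge of -0.04 e on C1 at the reactant end of the path and then a charge of -0.09 e on C1 at the transition state.

Next, energies, with this convention for the notes: unless something else is named, an energy here is an electronic energy with zero-point energy at ωB97M-V/def2-TZVP on geometries from B3LYP-D3(BJ)/def2-SVP in the gas phase, and a barrier is counted from the separated molecules. What does it cost to bend each partner into shape? Here, the electronic distortion energy of partner A at B3LYP-D3(BJ)/def2-SVP in the gas phase, 8.5 kcal/mol, and that of partner B, 7.5 kcal/mol, are about the same. Set against that cost is an electronic interaction energy of -16.4 kcal/mol between the two distorted partners at the transition state at B3LYP-D3(BJ)/def2-SVP in the gas phase.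

How high is the climb? Keeping the structures of the saddle point and of the minima on both sides as B3LYP-D3(BJ)/def2-SVP gave them, the barrier in electronic energy with zero-point energy above the separated molecules in the gas phase is 3.2 kcal/mol at M06-2X/6-311+G(d,p), 7.1 kcal/mol at ωB97X-D/def2-TZVP and 3.4 kcal/mol at ωB97M-V/def2-TZVP. And where does the step end? The calculation closes it with a reaction energy of -98.1 kcal/mol in electronic energy with zero-point energy between the separate, relaxed molecules of the two sides at ωB97M-V/def2-TZVP//B3LYP-D3(BJ)/def2-SVP in the gas phase.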